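Which bonds form and which break in two computed rearrangements, and what does each molecule carry at the end that it lacked at the start?

`[H]/[C-:9]=[C:6]1\C[NH:12][C:4](=[NH2+])[C@@:15]1(C)N>>C/[C:15](N)=[C:4](/N)[NH:12]C[C:6]#[CH:9]` is the first reaction. In it C15-C6 breaks, and nothing is drawn as newly joined. The starting molecule holds a five-membered ring. Its members are C6, a methylene carbon, N12, C4 and C15. C15 is a quaternary stereocentre that bears a methyl group and an amino group. C4 carries, outside the ring, a doubly bonded nitrogen drawn with a formal positive charge. C6 carries an exocyclic double bond to C9, and C9 is drawn with one hydrogen and a formal negative charge. The molecule as a whole is thus neutral, with two opposite formal charges. When C15-C6 breaks, the ring is opened. C4-C15 rises to a double bond. The link between C6 and C9, drawn double in the reactant, is drawn triple in the product. This gives a terminal alkyne, and the hydrogen on C9 is the one that stood there in the reactant. The nitrogen outside the ring on C4 ends as a plain amino group, and both formal charges are gone. The product is an open chain. It is an alkene with an amino group on each of its two carbons and a methyl group on C15. N12 sits on C4 and is joined through the methylene carbon to the alkyne.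

`O=C(O)/[C:13]([OH:3])=[CH:8]/C[CH:11]=[O:14]>>O=C(O)[C:13](=[O:3])[CH:8]1C[CH:11]1[OH:14]` is the second reaction. Two bonds form and one breaks. C11-C8 forms, O14-H3 forms and O3-H3 breaks. The starting molecule is an open chain with three oxygen-bearing groups. A carboxylic acid group stands on C13. An enol hydroxyl group made of O3 and H3 stands on the same carbon. An aldehyde group, C11 with O14, stands at the other end. C13 is doubly bonded to C8, and one methylene carbon stands between C8 and C11. The product holds a three-membered carbon ring. Its members are C8, the methylene carbon and C11. H3 passes from O3 to O14. C13-C8 drops to a single bond, C13-O3 rises to a double bond, and C11-O14 drops to a single bond. The enol has become a ketone next to the untouched carboxylic acid group, and the aldehyde has become a hydroxyl group on the ring. At the transition state the reacting atoms form a ring of six atoms.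

Read side by side, the drawings share some features. Each reaction takes one molecule to an isomer of itself, and in each a carbon-carbon single bond is at the centre of the change. Elsewhere they part. The first reaction opens a ring and the second reaction closes one. The first reaction's molecule is built on nitrogen groups and carries formal charges that vanish. The second reaction's molecule is built on oxygen groups and is drawn without formal charge on either side. One ends with an alkyne and an alkene, the other with a ketone and an alcohol. Among the features by which pairs of reactions can be sorted, in the second reaction a hydrogen is among the atoms whose bonds form or break, in the first reaction none is; both start from one molecule and end as one.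

How high is each barrier, and what does each further term do to it? The level is ωB97M-V/def2-TZVP on geometries from B3LYP-D3(BJ)/def2-SVP in the gas phase throughout; each barrier is counted from the minimum at the reactant end of the path. The frequencies at B3LYP-D3(BJ)/def2-SVP give the zero-point and thermal terms; the temperature is 298.15 K. The first reaction's barrier in kcal/mol: electronic energy 14.0; with zero-point energy 12.6; enthalpy 12.8; free energy (harmonic, 1 atm) 12.5; free energy (low modes after Grimme, 1 M) 12.5. The barrier of the second reaction, kind by kind, in kcal/mol: 16.9 (electronic energy), 15.6 (with zero-point energy), 14.9 (enthalpy), 16.8 (free energy, harmonic, 1 atm), 16.4 (free energy, low modes after Grimme, 1 M).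

What does the zero-point term do to each? In the calculation, zero-point energy shifts the first reaction's barrier by -1.4 kcal/mol and the second's by -1.3 kcal/mol: the two steps are about the same. The next step to ask about is the one from enthalpy to free energy. There, going from enthalpy to free energy (harmonic, 1 atm) moves the second reaction's barrier by +1.9 kcal/mol and the first reaction's by -0.3 kcal/mol: the second reaction's step is the higher by 2.2 kcal/mol. How do the two zero-point steps stand among other computed reactions of their kind? For the ring opening, -1.4 kcal/mol is the first reaction's zero-point step; the 4,051 computed reactions from one molecule with no hydrogen among the atoms whose bonds form or break have a median of -1.8 kcal/mol, with the first tenth at -3.3 kcal/mol and the last at -0.8 kcal/mol: it lies between the two tenths. For the ring closure, the second reaction's zero-point step, -1.3 kcal/mol, lies above the last tenth of the 2,900 computed reactions from one molecule with a hydrogen among the atoms whose bonds form or break: median -3.7 kcal/mol, first and last tenth -5.5 kcal/mol and -2.6 kcal/mol. The fifth kind of energy also changes the standard state. Moving the standard state from 1 atm to 1 M leaves both free-energy barriers as they are: in each reaction one species goes in and one saddle point comes out. With all five kinds in hand, the two reactions can be set against each other: in electronic energy the second reaction's barrier is the higher by 2.9 kcal/mol, in free energy (low modes after Grimme, 1 M) by 3.9 kcal/mol: the gap has grown by 1.0 kcal/mol. How does this pair stand among pairs sorted the same way? On that count, this pair's two zero-point steps are about the same; in 81 of 100 pairs of this kind the zero-point step is the lower where a hydrogen is among the atoms whose bonds form or break.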